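At the reactant end of the path nothing has moved yet, and all there is to read is the drawn reaction: `O=[C:1]([N:9]=[N+:2]=[N-:3])[c:8]1ccc(Cl)cc1>>[N:3]#[N:2].O=[C:1]=[N:9][c:8]1ccc(Cl)cc1`. As drawn, from left to right, this step is a Curtius rearrangement.

Left side, one molecule, `[N-]=[N+]=NC(=O)c1ccc(Cl)cc1`: a benzene ring carrying a carbonyl group, with an azide group on the carbonyl carbon. Right side, two molecules: dinitrogen, `N#N`, and the aryl isocyanate `O=C=Nc1ccc(Cl)cc1`.

Now atom by atom, for later me. C1 is the carbonyl carbon. It holds the oxygen by a double bond and has two single bonds, one to C8 and one to N9. C8 is the ring carbon that bears C1. The ring has six carbons. The ring carbon para to C8 bears a chlorine, and the two ring carbons next to C8 bear hydrogens. N9 is the azide nitrogen bound to C1. From there the chain runs on to N2, which carries the formal plus charge, and ends at N3, which carries the formal minus charge.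

What has to change, reading left against right. C8-C1 breaks. N9-N2 breaks. C8-N9 forms. The aryl group therefore moves from C1 to N9, with C8 as its point of attachment on both sides, and the ring itself is drawn the same on both sides, chlorine included. N2 and N3 leave as dinitrogen, and both formal charges are gone on the right. Two further bonds neither form nor break. C1-N9 rises to a double bond. N2-N3 rises to a triple bond. On the product side C1 has two double bonds, one to the oxygen and one to N9, and N9 has C1 and C8 as its two neighbours. The carbon-oxygen bond is drawn as a double bond on both sides. All of this is drawn as one step. Five bonds change, on five atoms: C1, C8, N9, N2 and N3.

Energies are electronic, at B3LYP-D3(BJ)/def2-SVP in the gas phase, counted from the minimum at the reactant end of the path; how far a bond has come means the share made of its change in Wiberg bond order between the path's two ends. 41.1 kcal/mol is the barrier, -45.9 kcal/mol the reaction energy. The saddle point has C8-N9 at 2.11 Å (bond order 0.18), C8-C1 at 1.55 Å (bond order 0.80) and N9-N2 at 1.76 Å (bond order 0.52). 34%: so far, on the mean, the three forming and breaking bonds have come at the saddle point; over 165 steps of the class, computed alike, the median is 35%, and the middle eight tenths run from 33% to 36%: this step lies at the lower edge of that span, within a point of its end. These steps split at their median reaction energy, -47.7 kcal/mol: the more downhill half has its saddle points at a median of 35%, the other half at 35%: within a point of each other: in this class the two halves do not part; this step is of the less downhill half. Three classes computed alike, in the order of their median reaction energies, each with that median and with the median of how far the bonds have come at its saddle points: this step's own class, 165 steps: -47.7 kcal/mol, 35%; 37 steps of the kind a transfer of two hydrogens from formic acid to an imine, drawn as one step: -17.3 kcal/mol, 50%; 54 steps of the kind an ester pyrolysis (syn elimination of an acid from a carboxylic or carbonic ester): +9.6 kcal/mol, 53%. In this step's class the bonds have come within 2 points of the class's median in eight of ten or more of the steps: so much to allow for on a next step of the class. With the geometries unchanged, a better level, ωB97M-V/def2-TZVP, gives this step a barrier of 32.0 kcal/mol and a reaction energy of -53.8 kcal/mol. At ωB97M-V/def2-TZVP the median reaction energy for this step's class would be about -56 kcal/mol in place of -47.7 kcal/mol.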